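Student: In `C[N:5]([CH:3]=O)[C:1](O)=[O:6]>>C/[N:5]=[C:1](\O)[O:6][CH:3]=O`, C3-O6 has to be made and N5-C3 has to be broken: how high is the barrier to that, and what should I allow for on a next step of this kind?

Tutor: In this step, as in every member of its class, a carbon-oxygen bond forms, a carbon-nitrogen bond breaks, a carbon-nitrogen single bond becomes a double bond and a carbon-oxygen double bond becomes a single bond; the members are steps that start from one molecule, all from two public data sets and recomputed here. The class takes in which changing bonds share an atom and leaves out all else in a structure; in size the members go up to 10 non-hydrogen atoms.

Begin with the reactant, a carbamic acid whose nitrogen, N5, carries three carbon substituents: a methyl group, the formyl carbon C3 and the carboxyl carbon C1. C3 bears one hydrogen and a doubly bonded oxygen. C1 bears a hydroxyl group and the doubly bonded O6. Along the chain from C3 through N5 and C1 to O6, the two ends are the atoms that become bonded. N5-C3 breaks and C3-O6 forms, and the formyl group passes from N5 to O6. N5-C1 rises to a double bond, and C1-O6 drops to a single bond. At the saddle point the reacting atoms C1, N5, C3 and O6 form a ring of four atoms. In the product O6 stands between C1 and C3 as an ester oxygen, C3 bears O6 in place of N5, N5 has two neighbours, the methyl group and C1, and C1 bears the hydroxyl group beside O6 and N5.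

The geometries come from B3LYP-D3(BJ)/def2-SVP; the barriers, electronic energies in the gas phase, count from the minimum at the reactant end of the path. +0.9 kcal/mol: by so much this step's barrier moves from B3LYP/def2-SVP, 40.3 kcal/mol, to B3LYP-D3(BJ)/def2-SVP, 41.2 kcal/mol. Its class, 122 steps computed alike, has a median of +0.3 kcal/mol for that change, with eight of ten from -0.5 kcal/mol to +1.0 kcal/mol: this step lies inside that span. A small median move, +0.3 kcal/mol: the allowance is what to mind; for a next step computed alike expect the barrier at B3LYP-D3(BJ)/def2-SVP within 0.8 kcal/mol of its barrier at B3LYP/def2-SVP plus the class's median: in the class itself that held for eight of ten or more of the steps. With nothing added this step's barriers at B3LYP/def2-SVP and at B3LYP-D3(BJ)/def2-SVP lie 0.9 kcal/mol apart; with the median added the sum reads 40.6 kcal/mol and misses by 0.6 kcal/mol: within the allowance. The 122 steps counted include this step.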